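`CC(Cl)=[C:1]=[O:2].O=[C:3]=[CH:4]C(F)(F)F`

You have two bonds to make in this step, C4-C1 and C3-O2, and here is the reaction as drawn: `CC(Cl)=[C:1]=[O:2].O=[C:3]=[CH:4]C(F)(F)F>>C/C(Cl)=[C:1]1\[O:2][C:3](=O)[C@@H:4]1C(F)(F)F`. As drawn, from left to right, this step is a [2+2] cycloaddition of two ketenes to a 4-alkylidene beta-lactone (the diketene type).

Start on the left, with `CC(Cl)=[C:1]=[O:2]`. What is it? It is a ketene with O2 on its central carbon, C1, and a chlorine atom and a methyl group on its terminal carbon. Now take the partner, `O=[C:3]=[CH:4]C(F)(F)F`. You see a second ketene: its central carbon, C3, bears an oxygen atom, and its terminal carbon, C4, bears one hydrogen and a trifluoromethyl group. And the right side? You find one molecule, `C/C(Cl)=[C:1]1\[O:2][C:3](=O)[C@@H:4]1C(F)(F)F`, built on a four-membered ring of C1, O2, C3 and C4. C4-C1 is the new bond between the carbons of the two ketenes, and C3-O2 is the new bond that closes the ring through oxygen. Which bonds are gone? None is lost outright: C4-C3 drops to a single bond, and C1-O2 drops to a single bond. What sits at the reacting atoms in the product? C3 is a carbonyl carbon, C1 carries an exocyclic double bond to the chlorine-bearing carbon, and C4 is a stereocentre as drawn.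

Both levels are run on one set of geometries, from B3LYP-D3(BJ)/def2-SVP; the energies are electronic, in the gas phase; a reaction energy is the difference between the separate, relaxed molecules of the two sides. This step's reaction energy is -35.0 kcal/mol at B3LYP-D3(BJ)/def2-SVP and -27.2 kcal/mol at B3LYP-D3(BJ)/def2-TZVP; that is a shift of +7.8 kcal/mol. In this class, with 134 steps counted, the median shift is +6.4 kcal/mol and eight of ten fall between +5.9 kcal/mol and +7.2 kcal/mol; among those counted, this step lies over that span. As to a further step of the class, the class's rule gives its reaction energy at B3LYP-D3(BJ)/def2-TZVP as the one at B3LYP-D3(BJ)/def2-SVP plus 6.4 kcal/mol, give or take 0.8 kcal/mol (how far the span above reaches from its median); the margin tells how well the one level can stand in for the other in this class, not how accurate either is. Applied to this step, the rule turns -35.0 kcal/mol into -28.6 kcal/mol (plus 6.4 kcal/mol); at B3LYP-D3(BJ)/def2-TZVP the calculation gives -27.2 kcal/mol; the difference, 1.4 kcal/mol, is outside the margin. With the geometries unchanged, a better level, ωB97M-V/def2-TZVP, gives this step a reaction energy of -34.3 kcal/mol.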